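`COC(OC)[C@@:1]1([C:2](C)=O)[CH:6]=[CH:3][CH:4]=[CH:9]1`

We have two bonds to deal with at this board: C2-C6 has to form and C2-C1 has to break. Here is the reaction as drawn, with the reacting atoms labelled: `COC(OC)[C@@:1]1([C:2](C)=O)[CH:6]=[CH:3][CH:4]=[CH:9]1>>COC(OC)[C:1]1=[CH:9][CH:4]=[CH:3][C@H:6]1[C:2](C)=O`. As drawn, from left to right, this step is a [1,5]-sigmatropic shift of an acyl group around a cyclopentadiene ring.

Let us read the structures slowly. The ring is five-membered. Going round it we meet C1, C6, C3, C4 and C9, and back to C1. On the left C1 carries two substituents, the dimethoxymethyl group and the acetyl group, whose carbonyl carbon is C2, which gives C1 four carbon neighbours and no hydrogen. C6 bears one hydrogen on both sides of the arrow, and on the right it also bears C2. C2 keeps its oxygen and its methyl group throughout, so the whole acetyl group changes its address, from C1 to the adjacent ring atom C6. The dimethoxymethyl group stays on C1. The double bonds have to move as well: C1-C9 rises to a double bond and C3-C4 rises to a double bond, while C6-C3 drops to a single bond and C4-C9 drops to a single bond.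

That is everything the drawing tells us; the rest we take from the calculation along the path. For the energies, unless something else is named, an energy here is an electronic energy at B3LYP-D3(BJ)/def2-SVP in the gas phase, and a barrier is counted from the minimum at the reactant end of the path. For the bonds, the charges are IAO charges and the bond orders are of Wiberg's kind, in the IAO basis.

Let us watch C2 with C1 and C6: 1% into the stretch of the path in which the bonds change, the electronic energy at B3LYP-D3(BJ)/def2-SVP in the gas phase stands at 5.9 kcal/mol above the minimum at the reactant end of the path; C2-C6 is 2.34 Å long (bond order 0.05), C2-C1 is 1.58 Å long (0.86).

Where does the transition state lie? The transition state comes at 55% of the stretch of the path in which the bonds change. How high does it stand? We find a barrier of 22.8 kcal/mol in electronic energy above the minimum at the reactant end of the path at B3LYP-D3(BJ)/def2-SVP in the gas phase. Beside it stands a barrier of 25.5 kcal/mol in electronic energy above the minimum at the reactant end of the path at ωB97M-V/def2-TZVP//B3LYP-D3(BJ)/def2-SVP in the gas phase.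

And C2 at that point, at what distance from C6 and from C1 does it stand? 55% into the stretch of the path in which the bonds change, the electronic energy at B3LYP-D3(BJ)/def2-SVP in the gas phase stands at 22.8 kcal/mol above the minimum at the reactant end of the path; C2-C6 is 2.01 Å long (bond order 0.35), C2-C1 is 1.98 Å long (0.38). How far have the two bonds changed at the transition state? The two forming and breaking bonds have made 48% of their change in bond order at the transition state, on average: by that measure (under 40% early, over 60% late) it is central; where it lies on the way, in per cent of the stretch, is another measure. Along the path the bonds change in one stage.

Now we come back to C2, C6 and C1 once more: 99% into the stretch of the path in which the bonds change, the electronic energy at B3LYP-D3(BJ)/def2-SVP in the gas phase stands at 2.4 kcal/mol above the minimum at the reactant end of the path; C2-C6 is 1.59 Å long (bond order 0.85), C2-C1 is 2.31 Å long (0.05). At 99% of that stretch the path is not yet at its end: the energy there lies 7.5 kcal/mol above the minimum at the product end of the path. The calculation finds a reaction energy in electronic energy between the minima at the two ends of the path at B3LYP-D3(BJ)/def2-SVP in the gas phase that comes to -5.1 kcal/mol.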